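Which bonds have to be made and which broken in `O=C(C(F)(F)F)[C:5]#[N+:1][S-:6].CC[C:7](C1CC1)=[O:2]>>CC[C@:7]1(C2CC2)[S:6][N:1]=[C:5](C(=O)C(F)(F)F)[O:2]1`? C5-O2 and S6-C7 are the two new bonds, and every atom of the two molecules on the left ends up in the one molecule on the right. As drawn, from left to right, this step is a 1,3-dipolar cycloaddition of a nitrile sulfide to a carbonyl group.

What do you have on the left? One partner is `O=C([C:5]#[N+:1][S-:6])C(F)(F)F`, the nitrile sulfide. Its reacting chain runs C5, N1, S6, with a formal plus on N1 and a formal minus on S6, and C5 carries the trifluoroacetyl group. The other partner is `CC[C:7](=[O:2])C1CC1`, a ketone whose carbonyl carbon C7 carries an ethyl group and a cyclopropyl group.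

And what is broken? Neither partner comes apart: C5-N1, a triple bond on the left, is a double bond on the right, and O2-C7 drops to a single bond. What do you find on the right? The product is `CC[C@@:7]1(C2CC2)[O:2][C:5](C(=O)C(F)(F)F)=[N:1][S:6]1`, and it contains a five-membered ring. Going round that ring from C7, you meet S6, N1, C5 and O2 in turn. Where have the formal charges gone? The product, as drawn, has none on N1 or S6. Now look at C7 once more. Its four bonds go to O2, S6, the ethyl group and the cyclopropyl group, and the product is drawn with one definite configuration at this new stereocentre.

Throughout this class two molecules become one; both reaction energies are differences between the separate, relaxed molecules of the two sides, product side less reactant side; the geometries, the harmonic frequencies and the energies all come from one level, B3LYP-D3(BJ)/def2-SVP in the gas phase. The electronic reaction energy of this step, -30.1 kcal/mol, becomes -27.1 kcal/mol with zero-point energy: the correction amounts to +3.0 kcal/mol. Zero-point energy is what vibrations hold even at absolute zero; one molecule made from two has more vibrations than the two had together. Over 22,029 computed steps of every class in which two molecules become one (up to 28 non-hydrogen atoms), +4.5 kcal/mol is the median correction, and from +3.4 kcal/mol to +5.6 kcal/mol lie four in five; for a similar step of a class not counted here: add 4.5 kcal/mol to its electronic reaction energy; margin 1.1 kcal/mol. That margin comes from the classes counted, most of them cycloadditions, and holds less often outside them. Counting this class alone, 63 steps give a median correction of +3.7 kcal/mol, four in five between +3.1 kcal/mol and +4.6 kcal/mol; this step's own correction lies under that range. The class's rule gives a further step's reaction energy with zero-point energy as its electronic reaction energy plus 3.7 kcal/mol, give or take 0.9 kcal/mol (how far that range reaches from its median); what the margin covers is the correction's spread, not the error of a reaction energy. The coarser rule, worked on this step, gives -25.6 kcal/mol where the calculation has -27.1 kcal/mol: 1.5 kcal/mol apart, outside the coarser rule's margin of 1.1 kcal/mol. The class's rule, worked likewise: -30.1 kcal/mol plus 3.7 kcal/mol gives -26.4 kcal/mol, 0.7 kcal/mol from the computed -27.1 kcal/mol, inside the class's margin of 0.9 kcal/mol; of the two the class's rule lands nearer; a step beyond the end of the class's range that lies nearer the median can still lie inside the class's margin, which is that range's longer side. This step's electronic reaction energy is better taken from ωB97M-V/def2-TZVP, which on the same geometries gives -38.6 kcal/mol.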